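Let us begin with the ring of five atoms in which the bonds change, and write up the reaction as drawn: `C[C:4](c1ccccc1)=[N+:2]=[N-:6].c1coc([C:9]#[CH:8])n1>>C[C@@:4]1(c2ccccc2)[N:2]=[N:6][C:9](c2ncco2)=[CH:8]1`. We walk round that ring on the board. C4 carries a methyl group and a phenyl group and is double-bonded to N2, and N2 is double-bonded to N6. N2 bears the formal positive charge and N6 the formal negative one. These three atoms belong to the diazo compound `CC(=[N+]=[N-])c1ccccc1`. The remaining two ring atoms come from the alkyne `[CH:8]#[C:9]c1ncco1`: C8 is the terminal carbon, with its hydrogen, and C9 is tied to it by the triple bond and carries the oxazole ring.

The step drawn here, read from left to right, is a 1,3-dipolar cycloaddition of a diazo compound to an alkyne.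

Two bonds form, C4-C8 and N6-C9, and they close the ring. C4-N2 drops to a single bond. C8-C9 is drawn triple on the left and double on the right. In the product `C[C@:4]1(c2ccccc2)[CH:8]=[C:9](c2ncco2)[N:6]=[N:2]1`, C4 carries four different groups: the methyl group, the phenyl group, N2 and C8. What the drawing leaves open is the path, and we follow it from the reactant end.

Two conventions go on the board. Unless something else is named, an energy here is an electronic energy at B3LYP-D3(BJ)/def2-SVP in the gas phase and a barrier is counted from the complex of the two partners. By bond order is meant the Wiberg bond order in the IAO basis, by charge the IAO charge.

Now we look at the pairs of atoms that are to bond, C4 with C8 and N6 with C9. At 1% of the stretch of the path in which the bonds change, the electronic energy at B3LYP-D3(BJ)/def2-SVP in the gas phase is 10.6 kcal/mol above the complex of the two partners, with C4-C8 at 2.54 Å (bond order 0.07), N6-C9 at 2.70 Å (0.04).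

Where does the transition state lie in that stretch? The transition state comes at 30% of the stretch of the path in which the bonds change. Looked at from the bonds, the two forming bonds have made 26% of their change in bond order at the transition state, on average: by that measure (under 40% early, over 60% late) it is early; where it lies on the way, in per cent of the stretch, is another measure.

How high is the climb to it? The calculation gives a 17.8 kcal/mol barrier above the complex of the two partners, in electronic energy at B3LYP-D3(BJ)/def2-SVP in the gas phase. Beside that figure stands an 18.7 kcal/mol barrier above the complex of the two partners, in electronic energy at ωB97M-V/def2-TZVP//B3LYP-D3(BJ)/def2-SVP in the gas phase.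

Do C4-C8 and N6-C9 change together or one after the other? Along the path C4-C8 changes before N6-C9. In numbers, C4-C8 reaches half of its change at 40% of the stretch of the path in which the bonds change, and N6-C9 reaches half of its change at 59% of that stretch. The path runs in one stage.

We come back to the same two pairs, C4 with C8 and N6 with C9, and read off their distances once more. At 50% of the stretch of the path in which the bonds change, the electronic energy at B3LYP-D3(BJ)/def2-SVP in the gas phase is 10.5 kcal/mol above the complex of the two partners, with C4-C8 at 1.89 Å (bond order 0.66), N6-C9 at 2.21 Å (0.44).

From the point at 50% of that stretch the energy has 52.7 kcal/mol yet to fall to the minimum at the product end of the path. For the whole step the calculation has a reaction energy that comes to -42.2 kcal/mol between the minima at the two ends of the path, in electronic energy at B3LYP-D3(BJ)/def2-SVP in the gas phase.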